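The forecaster thought first of a tight ring: the four reacting atoms would have to sit together at the saddle point, with two single bonds given up and two taken on.

The drawn structures say this much. The reactants are `C=[CH:7]C` and `N[N:5](N)[CH:9]=O`. C7 is the middle carbon of the alkene and carries H7, a methyl group and the double bond to the methylene end. N5 carries two amino groups and the formyl carbon C9. The products are `C=[C:7](C)[N:5](N)N` and `O=[CH2:9]`. Between the two sides C7-H7 breaks and N5-C9 breaks. C7-N5 forms and H7-C9 forms. The reacting atoms make a ring of four atoms at the transition state.

The forecaster reasoned that an exchange of this kind would be among the costliest, because the hydrogen would have to bridge two heavy atoms while the carbon-nitrogen bond stretches. It reasoned that no separation of charge would be there to ease the process. The forecaster thought that the two amino groups on N5 would weaken its bond to C9 a little, and that this would take something off the cost. The bond from C7 to H7 was expected to have the strength of a vinylic bond, which should keep the barrier up. The forecaster pictured C9 as the taker of the hydrogen, and it expected the emerging aldehyde to pull the hydrogen over. From all this it guessed a barrier. For the geometry, the new bond from H7 to C9 was expected to be stretched beyond its length in the aldehyde. The bond from N5 to C9 should be strongly elongated, in the forecaster's view. The forecaster assumed that the hydrogen would sit between its two carbons and that the heavy-atom bonds would each be partly changed, so the transition state should be central.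

Bond orders (Wiberg, IAO basis) and IAO charges are ours, at B3LYP-D3(BJ)/def2-SVP on the geometries of the RGD1 data set. The saddle point and the energies are that set's own: electronic energies at B3LYP-D3/TZVP in the gas phase, each side as the set optimised it, each molecule on its own. The set assigned the saddle point to this reaction with a trained classifier, and it reports no path followed from it at a DFT level.

I look at the hydrogen before anything else. The optimised saddle point has C7-H7 measuring 1.27 Å at the transition state and H7-C9 measuring 1.56 Å. For that new carbon-hydrogen contact, the forecast of 1.45 Å for H7-C9 came out 0.11 Å too short, which counts as a hit.

Next come the two bonds at nitrogen. The same structure shows C7-N5 measuring 1.61 Å and N5-C9 measuring 1.61 Å. On the bond that the formyl group gives up: the forecast of 1.95 Å for N5-C9 came out 0.34 Å too long.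

Lengths are one view, bond orders another. For the two forming bonds, the bond order of C7-N5 at the transition state, 0.75, is larger than that of H7-C9, 0.28. For the two breaking ones, the bond order of C7-H7 at the transition state, 0.56, is smaller than that of N5-C9, 0.72. Each bond order can also be set against its values in the reactants and the products, which gives a share of change. On the forming side, C7-N5 has made 67% of its change in bond order at the transition state, and H7-C9 has made 31% of its change in bond order. On the breaking side, C7-H7 has made 40% of its change in bond order, and N5-C9 has made 41% of its change in bond order. Two of these pairs can be ranked: at the transition state, C7-N5 is further along than H7-C9, and C7-N5 is further along than C7-H7 at the transition state. For the four bonds as a set the analysis has a synchronicity of 0.83 at the transition state. Over the whole ring, the four forming and breaking bonds have made 45% of their change in bond order on average at the transition state. As to where the saddle point lies between the two sides, the blind forecast that the transition state would be central holds: the transition state is central.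

What remains is the energy. The two sides differ by a 17.9 kcal/mol reaction energy. For the back reaction the data set has a reverse barrier of 56.6 kcal/mol above the separate products. In the forward direction the calculation gives a 74.5 kcal/mol barrier above the separate reactants. The blind forecast of 58.0 kcal/mol for the barrier came out 16.5 kcal/mol too low.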